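Right, the drawing comes first. The reaction is `CC(=O)[CH:8]=[N+:7]=[N-:1].CC(C)C[C:5]#[CH:2]>>CC(=O)[C@@H:8]1[N:7]=[N:1][C:5](CC(C)C)=[CH:2]1`.

As drawn, from left to right, this step is a 1,3-dipolar cycloaddition of a diazo compound to an alkyne.

I take the left partner. C8 carries one hydrogen and a carbonyl group, and that carbonyl group has a methyl group on its other side. C8 is also double-bonded to N7. N7 holds the positive formal charge. N1, the end of the chain, holds the negative one. So the reacting unit on this side is C8, N7 and N1.

Now the right partner. C2 is the end of the triple bond and carries one hydrogen. C5 is the inner carbon of that triple bond. It carries a methylene group, and the methylene group leads on to a carbon with two methyl groups. So the chain on C5 is branched. The carbonyl group sits on C8, and the branched chain sits on C5.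

Next, the right side of the arrow. The product holds a five-membered ring. I walk around it: C8 to N7, N7 to N1, N1 to C5, C5 to C2, C2 back to C8. C8-C2 is a new bond. N1-C5 is a new bond. So two bonds form. C8-N7 drops to a single bond. C2-C5 is drawn triple on the left and double on the right. C8 ends up with four single bonds, to hydrogen, the carbonyl carbon, N7 and C2.

Now I need terms for the numbers. By bond order is meant the Wiberg bond order in the IAO basis. Energies are given in electronic energy at B3LYP-D3(BJ)/def2-SVP in the gas phase and a barrier is counted from the complex of the two partners, unless something else is named.

I follow the computed path. The atoms to watch are C8 and C2 on one side, N1 and C5 on the other. The point at 26% of the stretch of the path in which the bonds change has an electronic energy at B3LYP-D3(BJ)/def2-SVP in the gas phase of 20.3 kcal/mol above the complex of the two partners, with 2.27 Å for C8-C2 (bond order 0.23), 2.34 Å for N1-C5 (0.20).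

Where does the transition state lie? The transition state comes at 32% of the stretch of the path in which the bonds change. How far along is that by the bond orders? Early or late is judged here by the bond orders: on average the two forming bonds have come 28% of their way at the transition state (early under 40%, late over 60%), which makes it early; the place on the way, in per cent of the stretch, is a second measure.

How high is the saddle point? The calculation gives a barrier that comes to 21.0 kcal/mol in electronic energy above the complex of the two partners at B3LYP-D3(BJ)/def2-SVP in the gas phase. Beside it stands a barrier that comes to 23.0 kcal/mol in electronic energy above the complex of the two partners at ωB97M-V/def2-TZVP//B3LYP-D3(BJ)/def2-SVP in the gas phase. The carbonyl group on C8 is s-trans at the transition state. The path runs in one stage.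

Now back to C8-C2 and N1-C5, on the product side of the transition state. The point at 95% of the stretch of the path in which the bonds change has an electronic energy at B3LYP-D3(BJ)/def2-SVP in the gas phase of 27.9 kcal/mol below the complex of the two partners, with 1.54 Å for C8-C2 (bond order 0.99), 1.61 Å for N1-C5 (0.95).

The path goes on beyond the point at 95% of that stretch: the energy there is still 11.8 kcal/mol above the minimum at the product end of the path. The whole step carries a -39.7 kcal/mol reaction energy in electronic energy between the minima at the two ends of the path at B3LYP-D3(BJ)/def2-SVP in the gas phase.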